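Let's put the step on the board: `CO[C:5]1=[C:3](OC)[C@H:8](C)[C:9]1=O>>CO[C:5](/[C:3](OC)=[CH:8]/C)=[C:9]=O`. We start with what sits around the reacting atoms. C5 and C3 each carry a methoxy group, and they are joined by the ring double bond. C8 carries a methyl group and a hydrogen, and C9 carries the carbonyl oxygen. The ring on the left has four carbons. Reading across the arrow, the C9-C8 bond breaks, C9-C5 and C3-C8 each rise to a double bond, and C5-C3 drops to a single bond.

The step drawn here, read from left to right, is an electrocyclic ring opening of a cyclobutenone to a vinylketene.

What should we look for before any numbers? From the structures one would expect the methoxy group on C3 to push electron density through the ring double bond into the carbonyl, and that should stabilise the closed form. The forecaster reasoned that a methoxy group landing on the ketene carbon C5 would be unfavourable, and it judged that the open form should lie above the closed one. The forecaster thought the methoxy group on C3 should lend some help at the transition state, so the barrier would sit a little below that of the unsubstituted ring.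

Now we need a convention: unless something else is named, an energy here is an electronic energy at ωB97M-V/def2-TZVP on geometries from B3LYP-D3(BJ)/def2-SVP in the gas phase, and a barrier is counted from the reactant at its lowest located minimum. For the climb to the saddle point, the calculation gives a barrier in electronic energy above the reactant at its lowest located minimum at ωB97M-V/def2-TZVP//B3LYP-D3(BJ)/def2-SVP in the gas phase that comes to 30.8 kcal/mol. The blind forecast of 29.0 kcal/mol for the barrier in electronic energy above the reactant at its lowest located minimum at ωB97M-V/def2-TZVP//B3LYP-D3(BJ)/def2-SVP in the gas phase lies 1.8 kcal/mol under the calculated value and counts as a hit.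

Let's walk through the kinds of energy, beginning from that bare electronic value. With the zero-point terms included, we have a barrier in electronic energy with zero-point energy above the reactant at its lowest located minimum at ωB97M-V/def2-TZVP//B3LYP-D3(BJ)/def2-SVP in the gas phase that comes to 29.1 kcal/mol. Enthalpy brings a barrier in enthalpy above the reactant at its lowest located minimum at ωB97M-V/def2-TZVP//B3LYP-D3(BJ)/def2-SVP in the gas phase that comes to 29.0 kcal/mol. The free energy of activation is the difference in Gibbs free energy between the saddle point and the reactant, the quantity that enters a rate expression. Here we write down a barrier in free energy (harmonic, 1 atm) above the reactant at its lowest located minimum at ωB97M-V/def2-TZVP//B3LYP-D3(BJ)/def2-SVP in the gas phase that comes to 29.5 kcal/mol. The low-mode treatment brings a barrier in free energy (low modes after Grimme, 1 atm) above the reactant at its lowest located minimum at ωB97M-V/def2-TZVP//B3LYP-D3(BJ)/def2-SVP in the gas phase that comes to 29.2 kcal/mol. Switching the standard state leaves us with a barrier in free energy (harmonic, 1 M) above the reactant at its lowest located minimum at ωB97M-V/def2-TZVP//B3LYP-D3(BJ)/def2-SVP in the gas phase that comes to 29.5 kcal/mol and a barrier in free energy (low modes after Grimme, 1 M) above the reactant at its lowest located minimum at ωB97M-V/def2-TZVP//B3LYP-D3(BJ)/def2-SVP in the gas phase that comes to 29.2 kcal/mol.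

Next we keep the structures and change the method. Side by side, with the saddle point and the minima on both sides kept as optimised at B3LYP-D3(BJ)/def2-SVP, the barrier in electronic energy above the reactant at its lowest located minimum in the gas phase comes to 26.6 kcal/mol at B3LYP-D3(BJ)/def2-SVP, 26.4 kcal/mol at B3LYP-D3(BJ)/6-31G(d), 25.1 kcal/mol at B3LYP-D3(BJ)/def2-TZVP, 29.2 kcal/mol at PBE0-D3(BJ)/def2-TZVP and 30.8 kcal/mol at ωB97M-V/def2-TZVP. Taking the methods one at a time, set against B3LYP-D3(BJ)/def2-SVP, B3LYP-D3(BJ)/6-31G(d)//B3LYP-D3(BJ)/def2-SVP moves the barrier, counted from the reactant at its lowest located minimum, by 0.2 kcal/mol, which counts as about the same, both in electronic energy in the gas phase. The larger basis comes next: set against B3LYP-D3(BJ)/def2-SVP, B3LYP-D3(BJ)/def2-TZVP//B3LYP-D3(BJ)/def2-SVP lowers the barrier, counted from the reactant at its lowest located minimum, by 1.5 kcal/mol, both in electronic energy in the gas phase. The change of functional completes the comparison: set against B3LYP-D3(BJ)/def2-SVP, PBE0-D3(BJ)/def2-TZVP//B3LYP-D3(BJ)/def2-SVP raises the barrier, counted from the reactant at its lowest located minimum, by 2.6 kcal/mol, both in electronic energy in the gas phase.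

Last comes the surrounding medium, one solvent at a time. Going from the gas phase to a conductor-like polarizable continuum model of acetonitrile at B3LYP-D3(BJ)/def2-SVP, in electronic energy, raises the barrier, counted from the reactant at its lowest located minimum, by 1.2 kcal/mol, and going from the gas phase to the SMD (solvation model based on density) continuum model of acetonitrile at B3LYP-D3(BJ)/def2-SVP, in electronic energy, raises the barrier, counted from the reactant at its lowest located minimum, by 1.6 kcal/mol. Turning to the other solvent, going from the gas phase to a conductor-like polarizable continuum model of toluene at B3LYP-D3(BJ)/def2-SVP, in electronic energy, moves the barrier, counted from the reactant at its lowest located minimum, by 0.7 kcal/mol, which counts as about the same, and going from the gas phase to the SMD (solvation model based on density) continuum model of toluene at B3LYP-D3(BJ)/def2-SVP, in electronic energy, raises the barrier, counted from the reactant at its lowest located minimum, by 1.2 kcal/mol.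

Finally, where does the step lead? The path ends with a reaction energy of 17.4 kcal/mol in electronic energy between the minima at the two ends of the path at B3LYP-D3(BJ)/def2-SVP in the gas phase. The same path carries a reaction energy of 19.4 kcal/mol in electronic energy between the minima at the two ends of the path at ωB97M-V/def2-TZVP//B3LYP-D3(BJ)/def2-SVP in the gas phase. The two sides also show a reaction energy of 16.6 kcal/mol in electronic energy between the separate, relaxed molecules of the two sides at ωB97M-V/def2-TZVP//B3LYP-D3(BJ)/def2-SVP in the gas phase. The blind forecast of 2.0 kcal/mol for the reaction energy in electronic energy between the separate, relaxed molecules of the two sides at ωB97M-V/def2-TZVP//B3LYP-D3(BJ)/def2-SVP in the gas phase lies 14.6 kcal/mol under the calculated value.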